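I start with what the forecaster could see. It had the drawn structures, the bonds that change, the level, the medium and the question. It had no number of the calculation. The step as drawn is `C/[C:2](N)=[CH:7]/[C:5](O)=[C:8](\C)N>>C[C@@:2]1(N)[CH:7]=[C:5](O)[C@:8]1(C)N`.

I read the drawing from left to right. C2 carries a methyl group and an amino group and is double-bonded to C7. C7 carries one hydrogen and is single-bonded to C5. C5 carries a hydroxyl group and is double-bonded to C8. C8 carries a methyl group and an amino group. So the left side is an open chain with two carbon-carbon double bonds, joined by C5-C7. On the right side the chain has closed. C2, C7, C5 and C8 make a ring of four atoms. C8-C2 is the new bond. C5-C7 rises to a double bond. C2-C7 drops to a single bond, and so does C5-C8. That much I can commit to from the drawing alone.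

Next comes the forecaster's line of thought. The forecaster reasoned that this was a thermal four-electron closure of a diene. The forecaster argued that the two amino groups and the hydroxyl group would lose their conjugation with the diene on closing (a mistake for the hydroxyl group, which stays conjugated, now with the C5-C7 double bond). The closure should therefore be uphill. Donor groups on the two ends should raise the diene orbital that drives the closure and should soften the barrier. The lost conjugation should push the other way. The forecaster concluded that the barrier would lie under that of a bare diene closure. The forecaster guessed one figure for it. The forecaster expected a late transition state because the step would be uphill. That saddle point should resemble the product and should carry C8-C2 at a fairly short length for a forming bond. The forecaster guessed one figure for that length too.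

Now I leave the drawing and go to the calculation. What follows is electronic energy at ωB97M-V/def2-TZVP on geometries from B3LYP-D3(BJ)/def2-SVP in the gas phase wherever nothing else is named, with each barrier counted from the minimum at the reactant end of the path. The path runs in one stage. The calculation locates a single imaginary frequency of 353i cm-1 on it.

How high is the climb? Keeping the structures of the saddle point and of the minima on both sides as B3LYP-D3(BJ)/def2-SVP gave them, the barrier in electronic energy above the minimum at the reactant end of the path in the gas phase is 48.4 kcal/mol at B3LYP-D3(BJ)/def2-SVP, 50.1 kcal/mol at M06-2X/def2-TZVP and 48.9 kcal/mol at ωB97M-V/def2-TZVP. The blind forecast of 37.0 kcal/mol for the barrier in electronic energy above the minimum at the reactant end of the path at ωB97M-V/def2-TZVP//B3LYP-D3(BJ)/def2-SVP in the gas phase lies 11.9 kcal/mol under the calculated value. The step as a whole comes to a 13.2 kcal/mol reaction energy in electronic energy between the minima at the two ends of the path at ωB97M-V/def2-TZVP//B3LYP-D3(BJ)/def2-SVP in the gas phase.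

I take the new bond next. The optimised structure has C8-C2 at 2.25 Å at the transition state. On that length, the forecast of 2.12 Å for C8-C2 is 0.13 Å shorter than the calculated value and counts as a hit. I note C8-C2 at 1.63 Å at the product end of the path.

Now the bonds themselves. By bond order is meant the Wiberg bond order in the IAO basis, by charge the IAO charge, at B3LYP-D3(BJ)/def2-SVP. The new bond shows a C8-C2 bond order of 0.41 at the transition state, and C8-C2 has covered 44% of the way to its product bond order. The two bonds at C7 carry a C5-C7 bond order of 1.51 and a C2-C7 bond order of 1.26. The remaining bond stands with a C5-C8 bond order of 1.21.

I compare the two atoms that join. The calculation puts C8 with a charge of -0.04 e at the reactant end of the path and C8 with a charge of 0.07 e at the transition state. Its partner has C2 with a charge of 0.14 e at the reactant end of the path and C2 with a charge of 0.12 e at the transition state.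

Where on the path does the top of the climb stand? The blind forecast that the transition state would be late does not hold: the saddle point is central.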